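Notes to self on one step. The forecaster could see the structures, the bonds that change, the level and the medium, and it saw no number of the calculation. The reaction as drawn: `CC(=O)[N-:3]/[N+:9](C)=[N:5]/C(F)F.CS[C:6]#[CH:4]>>CS[C:6]1=[CH:4][N:5](C(F)F)[N:9](C)[N:3]1C(C)=O`. As drawn, from left to right, this step is a 1,3-dipolar cycloaddition of an azimine to an alkyne. Partner A is `CC(=O)[N-:3]/[N+:9](C)=[N:5]/C(F)F`, which bears N3, N5 and N9, and partner B is `[CH:4]#[C:6]SC`, which bears C4 and C6.

Reading the drawing: N3 carries the acetyl group and the formal negative charge. N9 stands in the middle with the methyl group and the formal positive charge, and N5 carries the difluoromethyl group. In the other molecule C6 carries the methylthio group, and C4 is the terminal carbon with its hydrogen. Two bonds form, N5-C4 and N3-C6, so a five-membered ring closes. N5-N9 drops to a single bond, and the C4-C6 triple bond is drawn as a double bond in the ring.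

The forecaster reasoned that the sulfur would donate a lone pair into the alkyne. It expected C6 to be the carbon open to attack by a nucleophilic nitrogen. N3 should be the most nucleophilic end of the dipole because of its formal negative charge. The difluoromethyl group should leave N5 the poorer end. The forecaster concluded that N3-C6 should be the shorter of the two forming bonds at the transition state, with N5-C4 clearly longer.

For the height of the barrier, the forecaster thought the azimine unit reactive and the alkyne activated by its polarizing sulfur. It expected a low electronic barrier, with a free-energy penalty on top for bringing two molecules together. The forecaster concluded that the uneven advance of the two bonds would keep the transition state from being very early, and that it would be central.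

Now the geometry. The optimised saddle point has N5-C4 measuring 2.02 Å at the transition state. The forecast of 2.45 Å for N5-C4 was 0.43 Å too long. For the other new bond the calculation gives N3-C6 measuring 2.38 Å. The forecast of 2.15 Å for N3-C6 was 0.23 Å too short. In the closed ring the structure has N5-C4 measuring 1.44 Å at the product end of the path and N3-C6 measuring 1.42 Å.

Next the bonding. Bond orders are Wiberg bond orders in the IAO basis and charges are IAO charges, at B3LYP-D3(BJ)/def2-SVP. The two new bonds show an N5-C4 bond order of 0.38 at the transition state and an N3-C6 bond order of 0.23. The bonds already present in the partners show an N5-N9 bond order of 1.30, an N3-N9 bond order of 1.33 and a C4-C6 bond order of 2.38. The path runs in one stage, and along the path N3-C6 lags behind N5-C4. N5-C4 stands at 38% of its change in bond order at the transition state, and N3-C6 stands at 22% of its change in bond order. The two forming bonds have made 30% of their change in bond order on average, with a synchronicity of 0.73 at the transition state. As to its place on the path, the blind forecast that the transition state would be central does not hold: the transition state is early.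

Then the energies. What follows is free energy (low modes after Grimme, 1 atm) at ωB97M-V/def2-TZVP on geometries from B3LYP-D3(BJ)/def2-SVP in the gas phase wherever nothing else is named, with each barrier counted from the separated molecules. For the frontier orbitals, the gap from the HOMO of partner A to the LUMO of partner B at B3LYP-D3(BJ)/def2-SVP, 7.0 eV, is larger than the gap from the HOMO of partner B to the LUMO of partner A at B3LYP-D3(BJ)/def2-SVP, 3.3 eV. Bending the partners into shape comes next: the electronic distortion energy of partner A at B3LYP-D3(BJ)/def2-SVP in the gas phase, 6.2 kcal/mol, is smaller than that of partner B, 11.4 kcal/mol. Between the two distorted partners the calculation has an electronic interaction energy of -11.3 kcal/mol between the two distorted partners at the transition state at B3LYP-D3(BJ)/def2-SVP in the gas phase. The step as a whole has a reaction energy in free energy (low modes after Grimme, 1 atm) between the separate, relaxed molecules of the two sides at ωB97M-V/def2-TZVP//B3LYP-D3(BJ)/def2-SVP in the gas phase that comes to -50.1 kcal/mol. The path to the saddle point shows a barrier in electronic energy above the separated molecules at B3LYP-D3(BJ)/def2-SVP in the gas phase that comes to 6.2 kcal/mol. The climb that counts here is a barrier in free energy (low modes after Grimme, 1 atm) above the separated molecules at ωB97M-V/def2-TZVP//B3LYP-D3(BJ)/def2-SVP in the gas phase that comes to 28.0 kcal/mol. The blind forecast of 22.0 kcal/mol for the barrier in free energy (low modes after Grimme, 1 atm) above the separated molecules at ωB97M-V/def2-TZVP//B3LYP-D3(BJ)/def2-SVP in the gas phase was 6.0 kcal/mol too low.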